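`CC(=O)[C:5]#[N+:9][O-:1].COc1ccc(C[C:7]#[CH:4])cc1`

We have two bonds to make, C5-C7 and O1-C4, and this is the reaction that makes them: `CC(=O)[C:5]#[N+:9][O-:1].COc1ccc(C[C:7]#[CH:4])cc1>>COc1ccc(C[c:7]2[c:5](C(C)=O)[n:9][o:1][cH:4]2)cc1`. As drawn, from left to right, this step is a 1,3-dipolar cycloaddition of a nitrile oxide to an alkyne.

Let us walk round the drawing slowly. The partner on the left is a short chain: an acetyl group sits on C5, C5 is drawn with a triple bond to N9, and N9 carries O1. N9 bears a formal plus charge and O1 a formal minus charge. The other partner has its triple bond between C7 and C4. C4 bears a hydrogen at the end of the chain. C7 bears a methylene group, and that methylene links to a benzene ring with a methoxy group opposite it.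

On the right of the arrow the formal charges are gone. The product carries a five-membered ring. Going round it we meet O1, N9, C5, C7 and C4, and from C4 we come back to O1. The acetyl group stays on C5, the methylene stays on C7, and the hydrogen stays on C4. So the two ends of the three-atom chain C5, N9, O1 close onto the two carbons of the triple bond. No bond in the drawing has to break outright: C5-N9 and C7-C4, drawn triple on the left, stand as ring bonds on the right, and N9-O1 stands in the ring too.

To follow this along the path we need our terms. The level is B3LYP-D3(BJ)/def2-SVP in the gas phase and the energies are given in electronic energy, unless something else is named; a barrier is counted from the complex of the two partners. Bond orders are Wiberg bond orders in the IAO basis.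

Our eye goes to the two new contacts, C5-C7 and O1-C4. 2% into the stretch of the path in which the bonds change, the electronic energy at B3LYP-D3(BJ)/def2-SVP in the gas phase stands at 12.2 kcal/mol above the complex of the two partners; C5-C7 is 2.49 Å long (bond order 0.07), O1-C4 is 2.56 Å long (0.06). The path has a single stage.

How high is the barrier? The calculation gives a barrier of 17.5 kcal/mol in electronic energy above the complex of the two partners at B3LYP-D3(BJ)/def2-SVP in the gas phase. Right beside it stands a barrier of 19.8 kcal/mol in electronic energy above the complex of the two partners at ωB97M-V/def2-TZVP//B3LYP-D3(BJ)/def2-SVP in the gas phase.

Where does the transition state lie? The transition state lies at 24% of the stretch of the path in which the bonds change.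

How far have the bond changes come at that point? Judged by how far the bond changes have come at the transition state, 21% on average (under 40% early, over 60% late), the transition state is early; the per cent of the stretch says where it lies on the way, which is another measure.

On the product side of the barrier we return to the same atoms, C5 and C7, O1 and C4. 74% into the stretch of the path in which the bonds change, the electronic energy at B3LYP-D3(BJ)/def2-SVP in the gas phase stands at 28.9 kcal/mol below the complex of the two partners; C5-C7 is 1.56 Å long (bond order 1.02), O1-C4 is 1.84 Å long (0.79). At 74% of that stretch the path is not yet at its end: the energy there lies 45.4 kcal/mol above the minimum at the product end of the path. For the step as a whole, the calculation finds a reaction energy in electronic energy between the minima at the two ends of the path at B3LYP-D3(BJ)/def2-SVP in the gas phase that comes to -74.3 kcal/mol.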